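On seeing `O=C/[CH:10]=[CH:9]/Cl.FC(F)(F)[C:2](=[O:7])[O:4][OH:8]>>O=C[C@H:10]1[C@H:9](Cl)[O:8]1.FC(F)(F)[C:2]([OH:7])=[O:4]`, the forecaster thought that the substituents on the two molecules would pull the barrier in opposite directions.

As drawn, from left to right, this step is an epoxidation of an alkene by a peracid (the Prilezhaev reaction).

Partner A is `O=C/[CH:10]=[CH:9]/Cl`, which bears C9 and C10, and partner B is `[O:7]=[C:2]([O:4][OH:8])C(F)(F)F`, which bears C2, O4, H8, O7 and O8. In the drawing, the formyl group stands on C10, the chlorine stands on C9, and the trifluoromethyl group stands on C2. C10-O8 and C9-O8 form, and O8-O4 breaks. H8 leaves O8 for O7, so O8-H8 breaks and H8-O7 forms.

The forecaster reasoned that the trifluoromethyl group should make O8 strongly electrophilic and that the departing fragment should be a good leaving group. The forecaster expected this to pull the barrier down. The forecaster reasoned that the formyl group on C10 and the chlorine on C9 should drain electron density from the double bond. A depleted alkene would be a poor nucleophile toward the peracid oxygen, and that should push the barrier back up. The forecaster judged that these two effects would roughly balance in the barrier. The forecaster mistook C9 for the nucleophilic end of the alkene, though as the carbon β to the formyl group it is the electrophilic end. On that premise, the forecaster expected O8 to approach C9 more closely and C10-O8 to lag and stay long. The forecaster expected O8-O4 to be stretched but still unbroken, and the proton transfer should still be incomplete. The forecaster concluded that bond making and bond breaking would be evenly advanced and that the transition state would be central.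

What does the optimised structure look like around O8? On the alkene side, it has C10-O8 measuring 1.88 Å at the transition state. The forecast of 2.25 Å for C10-O8 was 0.37 Å too long. At the other alkene carbon, the calculation has C9-O8 measuring 2.28 Å. The forecast that O8 would approach C9 more closely than C10 does not hold.

Now the oxygen-oxygen link in partner B, the bond that has to go in this step. The path sets O8-O4 measuring 1.42 Å at the reactant end of the path beside O8-O4 measuring 1.88 Å at the transition state. The forecast of 1.86 Å for O8-O4 was 0.02 Å too short, which counts as a hit.

And where is the proton at this point? The structure places it with O8-H8 measuring 1.01 Å and H8-O7 measuring 1.64 Å.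

Next is the question of how far each bond has come, and here charges are IAO charges and bond orders are Wiberg bond orders in the IAO basis, at B3LYP-D3(BJ)/def2-SVP. On the carbon side, C10-O8 has made 46% of its change in bond order at the transition state, and C9-O8 has made 23% of its change in bond order. On the oxygen side, O8-O4 has made 53% of its change in bond order. For the proton, O8-H8 has made 11% of its change in bond order, and H8-O7 has made 12% of its change in bond order. The several forming and breaking bonds have made 29% of their change in bond order on average. The blind forecast that the transition state would be central does not hold: the transition state is early. The path has a single stage.

The remaining bonds of the two partners also take part in the step. The alkene carbons show a bond order of 1.41 for C10-C9 at the transition state. The carbonyl end of partner B shows a bond order of 1.36 for O4-C2 and a bond order of 1.60 for C2-O7.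

Which way does the charge go between the two molecules? In the calculation, partner A has given up 0.35 e of charge at the transition state, and partner B has taken up 0.35 e of charge at the transition state. The oxygen that stays with the acid fragment appears as O4 with a charge of -0.12 e at the reactant end of the path and O4 with a charge of -0.32 e at the transition state. On the frontier orbitals, the gap from the HOMO of partner B to the LUMO of partner A at B3LYP-D3(BJ)/def2-SVP, 6.4 eV, is larger than the gap from the HOMO of partner A to the LUMO of partner B at B3LYP-D3(BJ)/def2-SVP, 5.7 eV.

Now the energy of the step, the part a synthetic chemist asks about when planning a reaction. Energies are given in electronic energy at ωB97M-V/def2-TZVP//B3LYP-D3(BJ)/def2-SVP in the gas phase, unless something else is named, and a barrier is counted from the complex of the two partners. On the cost of reshaping the two molecules, the electronic distortion energy of partner B at B3LYP-D3(BJ)/def2-SVP in the gas phase, 30.2 kcal/mol, is larger than that of partner A, 3.3 kcal/mol. Against that cost stands an electronic interaction energy of -18.9 kcal/mol between the two distorted partners at the transition state at B3LYP-D3(BJ)/def2-SVP in the gas phase. Over the whole step, the calculation has a -53.7 kcal/mol reaction energy in electronic energy between the minima at the two ends of the path at ωB97M-V/def2-TZVP//B3LYP-D3(BJ)/def2-SVP in the gas phase.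

How high is the climb? One figure for it is a barrier in electronic energy above the separated molecules at B3LYP-D3(BJ)/def2-SVP in the gas phase that comes to 14.7 kcal/mol. The second figure for the climb is a barrier in electronic energy above the complex of the two partners at ωB97M-V/def2-TZVP//B3LYP-D3(BJ)/def2-SVP in the gas phase that comes to 32.7 kcal/mol. The blind forecast of 17.0 kcal/mol for the barrier in electronic energy above the complex of the two partners at ωB97M-V/def2-TZVP//B3LYP-D3(BJ)/def2-SVP in the gas phase was 15.7 kcal/mol too low.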